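`C[C@:5]12[C@@H](C(F)(F)F)[C@H](C=O)[C@H:2]([CH:9]=[N:3]1)[N:1]=[N:6]2`

C5-N6 and N1-C2 are the bonds that have to break in the step `C[C@:5]12[C@@H](C(F)(F)F)[C@H](C=O)[C@H:2]([CH:9]=[N:3]1)[N:1]=[N:6]2>>C[C:5]1=[N:3][CH:9]=[CH:2][C@@H](C=O)[C@@H]1C(F)(F)F.[N:1]#[N:6]`. As drawn, from left to right, this step is a retro-Diels-Alder loss of dinitrogen from the bridged adduct of an azine and an alkene or allene. No new connection has to be made: each bond of the products joins two atoms already bonded in the reactant. The reactant is one bicyclic molecule with C5 and C2 as its bridgeheads, and three bridges of two atoms each join them. One bridge is N6-N1, drawn as a nitrogen-nitrogen double bond; a second is C9-N3, drawn as a carbon-nitrogen double bond, with C9 bonded to C2 and N3 bonded to C5; the third is a pair of saturated carbons. C5 bears a methyl group and C2 a hydrogen. The saturated bridge carries a trifluoromethyl group on the carbon bonded to C5 and a formyl group on the carbon bonded to C2. At the other reacting atoms, C9 carries a hydrogen and N3 none. With C5-N6 and N1-C2 gone, N1 and N6 make up dinitrogen, one molecule of the product side, and N6-N1 rises to a triple bond. The other product, `C[C:5]1=[N:3][CH:9]=[CH:2][C@@H](C=O)[C@@H]1C(F)(F)F`, has one ring of six atoms, five carbons and one nitrogen. In it C5-N3 rises to a double bond, C2-C9 rises to a double bond, and C9-N3 drops to a single bond. Neither C5 nor C2 is a stereocentre on the product side as drawn. Both sides are neutral, with no formal charge on any atom. The level is B3LYP-D3(BJ)/def2-SVP in the gas phase, for geometries and harmonic frequencies too; the two reaction energies told here are taken between the separate, relaxed molecules of the two sides, as the product side's energy less the reactant side's; throughout this class one molecule becomes two. The electronic reaction energy of this step, -34.7 kcal/mol, becomes -38.6 kcal/mol with zero-point energy: the correction amounts to -3.9 kcal/mol. Zero-point energy is what vibrations hold even at absolute zero; two molecules made from one have fewer vibrations together than the one had. For the 8,144 computed steps of whatever class in which one molecule becomes two, the largest with 24 non-hydrogen atoms, the median of the corrections is -3.8 kcal/mol and four in five fall between -5.0 kcal/mol and -2.4 kcal/mol; without a class to go by, the estimate is the electronic reaction energy less 3.8 kcal/mol, give or take 1.4 kcal/mol. In this class by itself 538 steps are counted: a median correction of -4.1 kcal/mol, with four in five from -4.4 kcal/mol to -3.8 kcal/mol; this step lies inside that range. The finer rule puts the reaction energy with zero-point energy of a further step of the class at its electronic reaction energy less 4.1 kcal/mol, margin 0.3 kcal/mol, that range's farthest reach from its median; a margin here is on the correction alone, not on the reaction energy's own accuracy. This step by the coarser rule: -38.5 kcal/mol, against -38.6 kcal/mol from the calculation, a gap of 0.1 kcal/mol, inside that rule's margin of 1.4 kcal/mol. By the class's rule the estimate is -34.7 kcal/mol less 4.1 kcal/mol, or -38.8 kcal/mol: a gap of 0.2 kcal/mol to the computed -38.6 kcal/mol, inside that rule's margin of 0.3 kcal/mol; the nearer estimate is the coarser one.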